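Let us start with what stands on the board. The starting ether is `Clc1ccc(/[CH:7]=[CH:3]\[CH2:6][O:4][CH:5]=[CH2:1])cc1`. Six labelled atoms run in a chain: C1, C5, O4, C6, C3, C7. C1 is a terminal methylene carbon and C5 its vinyl partner, bonded to the oxygen O4. C6 is a methylene group between O4 and C3. Of the reacting carbons, only C7 carries a group other than hydrogen: the para-chlorophenyl ring, drawn cis across the double bond to C3.

What must happen is fixed by the product. C1-C7 forms, and O4-C6 breaks. C5-O4 rises to a double bond, which gives the aldehyde, and C6-C3 rises to a double bond, which gives the new vinyl group. C1-C5 drops to a single bond, and C3-C7 drops to a single bond. The whole change reads `Clc1ccc(/[CH:7]=[CH:3]\[CH2:6][O:4][CH:5]=[CH2:1])cc1>>Clc1ccc([C@@H:7]([CH2:1][CH:5]=[O:4])[CH:3]=[CH2:6])cc1`. The reacting atoms form a ring of six atoms at the transition state, and here is the fork: that ring can be a chair or a boat. The bonds are the same on both paths. The chair path ends at `[CH2:6]=[CH:3][C@H:7]([CH2:1][CH:5]=[O:4])c1ccc(Cl)cc1`, the boat path at `[CH2:6]=[CH:3][C@@H:7]([CH2:1][CH:5]=[O:4])c1ccc(Cl)cc1`; these are mirror images, but the hand drawn is arbitrary, since the ether is achiral and each path gives both enantiomers.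

Which way would one lean from the drawing alone? The forecaster reasoned that a chair would keep the vinyl ether part and the allyl part staggered. It reasoned that a boat would stack the two parts over one another, with eclipsing across the ring and poorer orbital alignment. The forecaster thought that the aryl group at the terminus could be accommodated alike in both shapes, and that it would support C7 equally in both. The remote chlorine was expected to change nothing. The forecaster expected that the chair path would have the lower barrier, by the usual margin for an open-chain system of this kind.

Before any energy, our convention: the level is ωB97M-V/def2-TZVP//B3LYP-D3(BJ)/def2-SVP in the gas phase and the energies are given in electronic energy, unless something else is named; a barrier is counted from the reactant at its lowest located minimum. On the order of the two barriers, the blind forecast that the chair path would have the lower barrier holds: the barrier in electronic energy above the reactant at its lowest located minimum at ωB97M-V/def2-TZVP//B3LYP-D3(BJ)/def2-SVP in the gas phase on the boat path, 40.8 kcal/mol, is higher than that on the chair path, 36.2 kcal/mol. The blind forecast of 4.0 kcal/mol for the gap by which the chair path would lie below the other, both barriers taken in electronic energy above the reactant at its lowest located minimum at ωB97M-V/def2-TZVP//B3LYP-D3(BJ)/def2-SVP in the gas phase, came out 0.6 kcal/mol too small, which counts as a hit.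

We write the difference between the two barriers on the board: the barrier in electronic energy above the reactant at its lowest located minimum at ωB97M-V/def2-TZVP//B3LYP-D3(BJ)/def2-SVP in the gas phase of the boat path lies 4.6 kcal/mol above that of the chair path. In the calculation, the chair path is favoured over the boat path, of the paths computed. The two products are mirror images, and the reaction energy in electronic energy between the separate, relaxed molecules of the two sides at ωB97M-V/def2-TZVP//B3LYP-D3(BJ)/def2-SVP in the gas phase on the chair path, -15.6 kcal/mol, and that on the boat path, -15.6 kcal/mol, are about the same.

Now, what sets the two saddle points apart? One note on terms: bond orders are Wiberg bond orders in the IAO basis and charges are IAO charges, at B3LYP-D3(BJ)/def2-SVP. As for where they sit along the path, the transition state is central in both paths. Next we ask about the two bonds that form and break. On the chair side, at the chair transition state, C1-C7 is less advanced than O4-C6. O4-C6 is further along than C1-C7 at the boat transition state. For how evenly the six bonds change, the synchronicity at the chair transition state, 0.66, is larger than that at the boat transition state, 0.59. The methylene end of the vinyl ether carries -0.32 e on C1 at the chair transition state, against -0.34 e on C1 at the boat transition state. For the rest, the two paths are about the same in the mean share of their change in bond order that the two forming and breaking bonds have made, the charge on O4, the charge on C6 and the charge on C7, all at the transition state. Finally we look at the geometry's own level, where the barrier in electronic energy above the reactant at its lowest located minimum at B3LYP-D3(BJ)/def2-SVP in the gas phase on the chair path, 30.5 kcal/mol, is lower than that on the boat path, 33.9 kcal/mol.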